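Look at the groups around the reacting atoms in this step, `[H]/N=N\[C:8](C)=[N:4]\[NH:2][C:5](C)=O>>[H]/N=N\[C:8](C)=[N+:4](/[C:5](C)=O)[NH-:2]`. The steps of its class are taken from two public data sets and computed anew: those in which the same pattern of bonds between the same elements forms, breaks and changes in order. What do you see at N2? It is a nitrogen with one hydrogen, singly bonded to N4 on one side and to the carbonyl carbon C5 on the other. And what sits on C5? You find a methyl group and a doubly bonded oxygen, so C5 is the carbon of an acetyl group, and that acetyl group hangs on N2 as an amide linkage. Now go to N4. It carries no hydrogen; it has its single bond to N2 and a double bond to C8. C8 bears a methyl group and a chain of two nitrogens joined by a double bond, with a hydrogen at the end of that chain. You can trace the whole molecule as an open chain, and you will count no ring in it.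

What happens to it? The acetyl group changes nitrogen. The N2-C5 bond breaks and the C5-N4 bond forms in the same step, one bond lost and one new, and C5 takes its methyl group and its oxygen along. Which parts stay as they are? The chain of two nitrogens, the methyl group on C8 and the hydrogen on N2 all keep their places, and N2 and N4 remain bonded to each other. What is new in the product? N4 now bears the acetyl group beside N2 and C8, and it carries a formal positive charge. N2 is now a terminal nitrogen with its one hydrogen and a formal negative charge.

On geometries from B3LYP-D3(BJ)/def2-SVP throughout: electronic energies in the gas phase, with barriers from the minimum at the reactant end of the path. From M06-2X/def2-TZVP to ωB97M-V/def2-TZVP this step's barrier goes from 60.0 kcal/mol to 60.5 kcal/mol: by +0.5 kcal/mol. For that change the class's median is -0.1 kcal/mol over 59 steps computed alike; eight of ten lie between -1.8 kcal/mol and +0.6 kcal/mol; this step lies inside that span. The class's median move, -0.1 kcal/mol, is small: what counts on a next step of this class computed alike is the allowance: the barrier at M06-2X/def2-TZVP with the median added came within 1.7 kcal/mol of the barrier at ωB97M-V/def2-TZVP in eight of ten or more of these steps. On this step itself 60.0 kcal/mol with the median added gives 59.9 kcal/mol, 0.6 kcal/mol from the 60.5 kcal/mol at ωB97M-V/def2-TZVP: within that allowance; taken as it is, the barrier at M06-2X/def2-TZVP misses that at ωB97M-V/def2-TZVP by 0.5 kcal/mol; this step is itself among the 59 steps counted.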